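I start at the acid end of `CC(C)N1C(CC(C)(C)c2c[c:4](C)[c:1]([cH:3]c12)-[c:2]1[cH:7]c(cc[c:5]1[O:8]C)CCC(O)=O)=O`, case A. A chain of methylene carbons leads from the acid into a benzene ring. I walk around that ring until I reach C2. There C2-C1 joins it to a second benzene ring. That second ring is fused to a lactam, and the lactam nitrogen carries an isopropyl group. Behind energies and coordinates stands OrbMol v2, which is a neural network potential. I read the neighbours of the bond I reached. Around C2-C1 of case A, C5 bears a methoxy group, C7 bears a hydrogen, C4 bears a methyl group and C3 bears a hydrogen. Going through the plane brings C5 of case A past C3 and C7 past C4. At the saddle point the twist of one ring against the other of case A comes to 1°; it is about 60° in the first minimum and about 65° in the second minimum. On the edge where C5 of case A faces C3, the closest contact at the transition state is O8···H3 at 1.88 Å.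

Next I take `[n:14]1([c:15]([c:9]([CH3:10])nc(-n2nccc2)c1=O)-[c:11]1[c:12]([F:13])ccc[c:16]1F)CC(C)C`, case B. I enter at the branched end, an isobutyl group. It leads to N14, which sits in a pyrazinone ring. A carbonyl carbon stands beside N14, and the carbon after it carries a pyrazole ring. From N14 I step the other way, to C15. Then C15-C11 links this ring to a benzene ring. Of the four atoms beside the axis of case B, C9 bears a methyl group, N14 bears a methylene carbon, C16 bears a fluorine and C12 bears a fluorine. Going through the plane brings C9 of case B past C12 and N14 past C16. The twist about C15-C11 of case B is about 70° in the first minimum, 10° in the transition structure and about 70° in the second minimum. On the edge where C9 of case B faces C12, the closest contact at the saddle point is H10···F13 at 2.35 Å.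

Then I turn to `[F:18][c:21]1[c:23]([cH:20]c(cc1)-c1cnnc2c1ncn2CC)-[c:17]1[cH:19]cc(C#N)c[c:22]1OC`, case C. An ethyl group sits on a nitrogen of an imidazole ring. That ring is fused to a pyridazine ring. The pyridazine ring holds a benzene ring, and I follow that ring around to C23. From there C23-C17 leads to a last benzene ring, with a nitrile opposite C17. Next to the axis of case C, C20 bears a hydrogen, C21 bears a fluorine, C19 bears a hydrogen and C22 bears a methoxy group. In the flat form of case C C21 lines up with C19, and C20 with C22. Each shows the passage of two joined aromatic rings through a common plane. The twist of one ring against the other of case C goes from about 50° in the first minimum to 0° at the transition state and to about 55° in the second minimum. Where C21 of case C passes C19, F18···H19 closes to 1.94 Å at the transition state. A single way over the top was found in each molecule, and more may exist.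

I want one answer from all this. How do the barriers rank? Numbers mean gas-phase electronic energy, counted from the first minimum. I write down a climb of 12.7 kcal/mol to the saddle point for case A. I put down a 30.6 kcal/mol barrier for case B next, then a barrier of 7.6 kcal/mol for case C. One starting conformer of each molecule was followed. The end minus the start of case A is 0.3 kcal/mol, too little to call one the lower. The potential approximates ωB97M-V/def2-TZVPD. The end of case B lies at 0.0 kcal/mol against the start, which counts as level. These molecules differ in more than the groups beside the axis. End minus start of case C is 0.4 kcal/mol, too little to call one the lower. Ranked by rising barrier: case C, case A, case B.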